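The question: in the step `[CH:6]#[N+:2][O-:9].CCS(=O)(=O)[C:4]#[N:5]>>CCS(=O)(=O)[c:4]1[o:9][n:2][cH:6][n:5]1`, which bonds change between which atoms, and what barrier does the calculation give for it?

The groups at the reacting atoms can be read off the structures as drawn. In `[CH:6]#[N+:2][O-:9]`, C6 bears one hydrogen and is triply bonded to N2; N2 carries the formal positive charge, and O9, bonded to N2 alone, carries the formal negative charge. In `CCS(=O)(=O)[C:4]#[N:5]`, C4 bears an ethylsulfonyl group, whose sulfur also holds two oxo oxygens and an ethyl group; C4 is triply bonded to N5, and N5 bears no further group. The step drawn here, read from left to right, is a 1,3-dipolar cycloaddition of a nitrile oxide to a nitrile.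

In the nitrile oxide the chain C6, N2, O9 has its ends at C6 and O9; in the nitrile the reacting pair is C4 and N5. C6 joins N5 and O9 joins C4, so two bonds form: C6-N5 is a new bond and O9-C4 is a new bond. The triple bond C6-N2 drops to a double bond, and the triple bond N5-C4 drops to a double bond. N2-O9 is drawn as a single bond on both sides. At the saddle point the reacting atoms C6, N2, O9, C4 and N5 form a ring of five atoms. No atom leaves, and the bond from sulfur to C4 stands on both sides of the arrow.

The product `CCS(=O)(=O)[c:4]1[o:9][n:2][cH:6][n:5]1` is a five-membered ring of two carbons, two nitrogens and one oxygen, with the formal charges gone: C4 now bears O9, N5 and the ethylsulfonyl group, and C6 bears N2, N5 and its hydrogen.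

Electronic energies in the gas phase, barriers from the separated molecules; both levels on geometries from B3LYP-D3(BJ)/def2-SVP. From B3LYP-D3(BJ)/def2-SVP to B3LYP-D3(BJ)/def2-TZVP this step's barrier goes from 7.5 kcal/mol to 10.6 kcal/mol: by +3.1 kcal/mol. Its class, 56 steps computed alike, has a median of +2.6 kcal/mol for that change, with eight of ten from +1.9 kcal/mol to +3.4 kcal/mol: this step lies inside that span. For a next step of this class computed alike: add the class's median to the barrier at B3LYP-D3(BJ)/def2-SVP and allow for 0.8 kcal/mol: in eight of ten or more of these steps the sum lay that near the barrier at B3LYP-D3(BJ)/def2-TZVP. On this step itself 7.5 kcal/mol with the median added gives 10.1 kcal/mol, 0.5 kcal/mol from the 10.6 kcal/mol at B3LYP-D3(BJ)/def2-TZVP: within that allowance; with nothing added the two barriers lie 3.1 kcal/mol apart; this step is itself among the 56 steps counted.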